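We begin at the board with the step as drawn, `[CH:1]#[N+:9][NH-:8].CCO[C:2]1=[CH:3]CCCC1>>CCO[C@:2]12CCCC[C@H:3]1[NH:8][N:9]=[CH:1]2`. On the alkene partner, C2 carries the ethoxy group and C3 carries one hydrogen. The alkene sits in a six-membered ring. On the other partner, C1 and N8 each carry one hydrogen, with N9 between them; N9 bears the formal positive charge and N8 the formal negative one. As drawn, from left to right, this step is a 1,3-dipolar cycloaddition of a nitrile imine to an alkene. Two bonds form, C1-C2 and N8-C3, while C2-C3 drops to a single bond and C1-N9 drops from a triple to a double bond. The product carries a five-membered ring of C1, C2, C3, N8 and N9.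

Now for a blind forecast, made from the structures alone. The forecaster reasoned that the ethoxy group would make C3 the nucleophilic end of the alkene. The forecaster expected C1 to be the electrophilic end of the dipole. It reasoned that the matched pairing would join C1 to C3. It argued that the pairing drawn here would pay a penalty in the transition state. The forecaster expected a further price at C2, a carbon that would become quaternary. The forecaster judged that the barrier would sit above that of the parent dipole with a simple alkene. The forecaster reasoned that trading the alkene pi bond and the triple-bond character of the dipole for two new sigma bonds would be very favourable. It expected the quaternary centre and the lost conjugation of the oxygen lone pair to trim that gain slightly.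

We turn to the calculation: what follows is electronic energy at ωB97M-V/def2-TZVP on geometries from B3LYP-D3(BJ)/def2-SVP in the gas phase, with each barrier counted from the separated molecules, wherever nothing else is named. The saddle point stands at a 15.3 kcal/mol barrier at ωB97M-V/def2-TZVP//B3LYP-D3(BJ)/def2-SVP in the gas phase, in electronic energy, above the separated molecules. The blind forecast of 15.0 kcal/mol for the barrier in electronic energy above the separated molecules at ωB97M-V/def2-TZVP//B3LYP-D3(BJ)/def2-SVP in the gas phase came out 0.3 kcal/mol too low, which counts as a hit.

Let us walk through the kinds of energy. With zero-point energy we write a 16.6 kcal/mol barrier at ωB97M-V/def2-TZVP//B3LYP-D3(BJ)/def2-SVP in the gas phase, in electronic energy with zero-point energy, above the separated molecules. For the enthalpy we write a 15.9 kcal/mol barrier at ωB97M-V/def2-TZVP//B3LYP-D3(BJ)/def2-SVP in the gas phase, in enthalpy, above the separated molecules. The free energy of activation is the gap in free energy between the saddle point and the separated molecules at a given temperature and standard state, the quantity that a rate constant answers to. The harmonic treatment comes to a 28.8 kcal/mol barrier at ωB97M-V/def2-TZVP//B3LYP-D3(BJ)/def2-SVP in the gas phase, in free energy (harmonic, 1 atm), above the separated molecules. Treating the low modes after Grimme, we write a 29.0 kcal/mol barrier at ωB97M-V/def2-TZVP//B3LYP-D3(BJ)/def2-SVP in the gas phase, in free energy (low modes after Grimme, 1 atm), above the separated molecules. On the other standard state, the harmonic treatment stands at a 26.9 kcal/mol barrier at ωB97M-V/def2-TZVP//B3LYP-D3(BJ)/def2-SVP in the gas phase, in free energy (harmonic, 1 M), above the separated molecules. The low modes after Grimme on that standard state give a 27.1 kcal/mol barrier at ωB97M-V/def2-TZVP//B3LYP-D3(BJ)/def2-SVP in the gas phase, in free energy (low modes after Grimme, 1 M), above the separated molecules.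

We turn to the level of theory, and with the saddle point and the minima on both sides kept as optimised at B3LYP-D3(BJ)/def2-SVP, the barrier in electronic energy above the separated molecules in the gas phase comes to 11.0 kcal/mol at B3LYP-D3(BJ)/def2-SVP, 14.0 kcal/mol at M06-2X/6-311+G(d,p), 17.3 kcal/mol at M06-2X/def2-TZVP, 14.6 kcal/mol at ωB97X-D/6-311+G(d,p) and 15.3 kcal/mol at ωB97M-V/def2-TZVP. Taking each against the geometry's own level, in electronic energy in the gas phase, the change from B3LYP-D3(BJ)/def2-SVP to M06-2X/6-311+G(d,p)//B3LYP-D3(BJ)/def2-SVP raises the barrier, counted from the separated molecules, by 3.0 kcal/mol. Next, in electronic energy in the gas phase, the change from B3LYP-D3(BJ)/def2-SVP to M06-2X/def2-TZVP//B3LYP-D3(BJ)/def2-SVP raises the barrier, counted from the separated molecules, by 6.3 kcal/mol. And finally, in electronic energy in the gas phase, the change from B3LYP-D3(BJ)/def2-SVP to ωB97X-D/6-311+G(d,p)//B3LYP-D3(BJ)/def2-SVP raises the barrier, counted from the separated molecules, by 3.6 kcal/mol.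

The step ends with a -62.7 kcal/mol reaction energy at ωB97M-V/def2-TZVP//B3LYP-D3(BJ)/def2-SVP in the gas phase, in electronic energy, between the separate, relaxed molecules of the two sides. The blind forecast of -50.0 kcal/mol for the reaction energy in electronic energy between the separate, relaxed molecules of the two sides at ωB97M-V/def2-TZVP//B3LYP-D3(BJ)/def2-SVP in the gas phase came out 12.7 kcal/mol too high. The path shows a -59.6 kcal/mol reaction energy at ωB97M-V/def2-TZVP//B3LYP-D3(BJ)/def2-SVP in the gas phase, in electronic energy, between the minima at the two ends of the path. We also note a -52.1 kcal/mol reaction energy at B3LYP-D3(BJ)/def2-SVP in the gas phase, in electronic energy, between the minima at the two ends of the path.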